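`CC[C:6]1=[CH:5][CH:8]=[CH:7][C@@H:4]1[SiH:3](C)C`

We have one bond to make, Si3-C6, and one bond to break, Si3-C4, and the whole step stands on the board as `CC[C:6]1=[CH:5][CH:8]=[CH:7][C@@H:4]1[SiH:3](C)C>>CC[C@@:6]1([SiH:3](C)C)[CH:5]=[CH:8][CH:7]=[CH:4]1`. The step drawn here, read from left to right, is a [1,5]-sigmatropic shift of a silyl group around a cyclopentadiene ring. Let us read the left-hand structure slowly. The ring has five carbon atoms. C4 is the one saturated ring carbon: it carries the silicon and a hydrogen. Its neighbours in the ring are C6 and C7. C6 carries the ethyl group, and the double bonds of the ring are C6-C5 and C8-C7. The silicon, Si3, bears two methyl groups and a hydrogen, and it keeps all three on the right-hand side as well. So the silicon has to travel to the adjacent ring carbon, from C4 to C6. On the right-hand side C6 is the saturated carbon, holding both the ethyl group and the silicon, and C4 is a ring carbon with one hydrogen and a double bond. Four ring bonds answer to that move. C6-C5 drops to a single bond. C8-C7 drops to a single bond. C4-C7 rises to a double bond. C5-C8 rises to a double bond.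

Two conventions go on the board now. The level is B3LYP-D3(BJ)/def2-SVP in the gas phase and the energies are given in electronic energy, unless something else is named; a barrier is counted from the minimum at the reactant end of the path. The bond orders are of Wiberg's kind, in the IAO basis.

Now we follow the silicon along the path, and we watch its two contacts, Si3-C6 and Si3-C4. At 26% of the stretch of the path in which the bonds change the electronic energy at B3LYP-D3(BJ)/def2-SVP in the gas phase is 10.4 kcal/mol above the minimum at the reactant end of the path, with Si3-C6 at 2.44 Å (bond order 0.13), Si3-C4 at 1.99 Å (0.67). Where along that stretch does the transition state lie? The transition state comes at 53% of the stretch of the path in which the bonds change, and judged by how far the bond changes have come, the transition state is central. How high does the path climb to reach it? The calculation finds a barrier in electronic energy above the minimum at the reactant end of the path at B3LYP-D3(BJ)/def2-SVP in the gas phase that comes to 15.5 kcal/mol. Beside it stands a barrier in electronic energy above the minimum at the reactant end of the path at ωB97M-V/def2-TZVP//B3LYP-D3(BJ)/def2-SVP in the gas phase that comes to 14.0 kcal/mol.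

Do Si3-C6 and Si3-C4 change together, or one after the other? Si3-C4 and Si3-C6 are about equally far along at the transition state. Si3-C6 reaches half of its change at 54% of the stretch of the path in which the bonds change, and Si3-C4 reaches half of its change at 53% of that stretch. And how many stages does the path pass through? The path has a single stage.

We go on along the path and return to Si3 with its two ring carbons, C6 and C4. At 98% of the stretch of the path in which the bonds change the electronic energy at B3LYP-D3(BJ)/def2-SVP in the gas phase is 6.3 kcal/mol above the minimum at the reactant end of the path, with Si3-C6 at 1.98 Å (bond order 0.70), Si3-C4 at 2.59 Å (0.08). The point at 98% of that stretch is not the path's end: its energy stands 2.8 kcal/mol above the minimum at the product end of the path. The step carries a reaction energy of 3.5 kcal/mol in electronic energy between the minima at the two ends of the path at B3LYP-D3(BJ)/def2-SVP in the gas phase.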